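`CNC(=O)c1c[cH:9][cH:4][cH:6][c:3]1[O:8][CH2:1][CH:10]=[CH2:5]`

We start with what is drawn on the board. C3 of the benzene ring carries O8, and O8 carries the allyl chain, C1 then C10 then C5. On one side of C3 stands C6, which bears a hydrogen; on the other side stands the ring carbon with the methyl amide group. The step as drawn is `CNC(=O)c1c[cH:9][cH:4][cH:6][c:3]1[O:8][CH2:1][CH:10]=[CH2:5]>>CNC(=O)C1=C[CH:9]=[CH:4][C@H:6]([CH2:5][CH:10]=[CH2:1])[C:3]1=[O:8]`. As drawn, from left to right, this step is a Claisen-type [3,3]-sigmatropic rearrangement of an allyl vinyl or allyl aryl ether, sulfide or amine.

Reading across the arrow, C6-C5 forms and O8-C1 breaks. C3-O8 rises to a double bond, C1-C10 gains double-bond character, and C10-C5 drops to a single bond. The product carries a ketone at C3 and the allyl chain on C6, and the benzene ring is gone. The ring that reacts has six atoms, in the boat form at the saddle point.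

From these structures one would expect the ring to give up its benzene character on the way to the saddle point. The forecaster reasoned that the new carbonyl at C3-O8 and the new bond C6-C5 would pay part of that back, so the product should lie below the reactant. The forecaster argued that C6-C5 would interrupt the ring before the carbonyl was complete, which should push the barrier up. It reasoned that the boat arrangement should carry an extra cost, because C5 would approach C6 with eclipsing and with poorer overlap.

We fix our terms here: energies are given in electronic energy at ωB97M-V/def2-TZVP//B3LYP-D3(BJ)/def2-SVP in the gas phase and a barrier is counted from the reactant at its lowest located minimum, unless something else is named. The calculation puts the climb to the saddle point at a 40.1 kcal/mol barrier at ωB97M-V/def2-TZVP//B3LYP-D3(BJ)/def2-SVP in the gas phase, in electronic energy, above the reactant at its lowest located minimum. The blind forecast of 38.0 kcal/mol for the barrier in electronic energy above the reactant at its lowest located minimum at ωB97M-V/def2-TZVP//B3LYP-D3(BJ)/def2-SVP in the gas phase proved 2.1 kcal/mol too low.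

Now the kind of energy. With zero-point energy we write a 38.3 kcal/mol barrier at ωB97M-V/def2-TZVP//B3LYP-D3(BJ)/def2-SVP in the gas phase, in electronic energy with zero-point energy, above the reactant at its lowest located minimum. Enthalpy gives a 38.0 kcal/mol barrier at ωB97M-V/def2-TZVP//B3LYP-D3(BJ)/def2-SVP in the gas phase, in enthalpy, above the reactant at its lowest located minimum. The free energy of activation is the free-energy difference between the saddle point and the reactant, the quantity that enters the rate of the step. The harmonic treatment gives a 39.3 kcal/mol barrier at ωB97M-V/def2-TZVP//B3LYP-D3(BJ)/def2-SVP in the gas phase, in free energy (harmonic, 1 atm), above the reactant at its lowest located minimum. Low modes after Grimme give a 38.9 kcal/mol barrier at ωB97M-V/def2-TZVP//B3LYP-D3(BJ)/def2-SVP in the gas phase, in free energy (low modes after Grimme, 1 atm), above the reactant at its lowest located minimum. The other standard state gives a 38.9 kcal/mol barrier at ωB97M-V/def2-TZVP//B3LYP-D3(BJ)/def2-SVP in the gas phase, in free energy (low modes after Grimme, 1 M), above the reactant at its lowest located minimum.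

Now the level of theory. One set of structures, the saddle point and the minima on both sides as optimised at B3LYP-D3(BJ)/def2-SVP, gives a barrier in electronic energy above the reactant at its lowest located minimum in the gas phase of 32.7 kcal/mol at B3LYP-D3(BJ)/def2-SVP, 34.4 kcal/mol at B3LYP/6-31G(d), 30.4 kcal/mol at B3LYP-D3(BJ)/6-31G(d), 34.8 kcal/mol at PBE0-D3(BJ)/def2-TZVP and 40.1 kcal/mol at ωB97M-V/def2-TZVP.

Last comes a continuum medium. Going from the gas phase to a conductor-like polarizable continuum model of acetonitrile at B3LYP-D3(BJ)/def2-SVP, in electronic energy, lowers the barrier, counted from the reactant at its lowest located minimum, by 1.3 kcal/mol.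

That leaves the product. The step has a 6.3 kcal/mol reaction energy at ωB97M-V/def2-TZVP//B3LYP-D3(BJ)/def2-SVP in the gas phase, in electronic energy, between the minima at the two ends of the path. The blind forecast of -3.0 kcal/mol for the reaction energy in electronic energy between the reactant and the product, each at its lowest located minimum at ωB97M-V/def2-TZVP//B3LYP-D3(BJ)/def2-SVP in the gas phase proved 8.4 kcal/mol too low.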